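In `CO[C:6]1=[C:7](C2OCCO2)[CH2:4][N:3]=[N:1][CH2:8]1`, C6 bears a methoxy group through its oxygen, and its ring neighbour C7 bears a dioxolane ring, attached through the dioxolane carbon that stands between that ring's two oxygens. C4 and C8 are methylene carbons, each with two hydrogens and no other group; C4 is bonded to C7 and to N3, C8 to C6 and to N1. The step as drawn is `CO[C:6]1=[C:7](C2OCCO2)[CH2:4][N:3]=[N:1][CH2:8]1>>CO[C:6]([C:7](C1OCCO1)=[CH2:4])=[CH2:8].[N:3]#[N:1]`.

As drawn, from left to right, this step is a retro-Diels-Alder loss of dinitrogen from a 3,6-dihydropyridazine to a diene.

The reactant's main ring has six atoms, four carbons and two adjacent nitrogens, and reads C6, C7, C4, N3, N1, C8 on the way round. It has two double bonds: one joins C6 and C7, and the other joins N1 and N3. So each nitrogen carries one methylene carbon, and the methoxy carbon and the dioxolane-bearing carbon lie between the two methylene carbons on the other side of the ring.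

Two bonds break, and both are carbon-nitrogen bonds: C4-N3 breaks and C8-N1 breaks. The two nitrogens leave the ring as one molecule, and N1-N3 rises to a triple bond. In the carbon frame, C4-C7 rises to a double bond, C6-C8 rises to a double bond, and C7-C6 drops to a single bond. The methoxy group and the dioxolane ring stay on their carbons, and none of their own bonds changes. What is new in the diene `[CH2:8]=[C:6](OC)[C:7](=[CH2:4])C1OCCO1` is an open chain of four carbons with a methylene end at C4 and at C8, and the second product is dinitrogen, `N#N`.

B3LYP-D3(BJ)/def2-SVP, gas phase, for energies, geometries and harmonic frequencies alike; in this class one molecule passes through the saddle point, and both barriers count from the reactant at its lowest located minimum. Added here is the change in zero-point energy, the energy that a molecule's vibrations keep even at absolute zero. 10.2 kcal/mol in electronic energy, 8.6 kcal/mol with zero-point energy: a correction of -1.6 kcal/mol. Four in five of 337 counted reactions of the class show a correction from -2.0 kcal/mol to -1.6 kcal/mol, median -1.8 kcal/mol. For a further reaction of the class: its electronic barrier less 1.8 kcal/mol, margin 0.2 kcal/mol: enough in at least four of five counted reactions. What the median correction gives here, 8.4 kcal/mol, misses the computed 8.6 kcal/mol by 0.2 kcal/mol: inside the margin.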